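Look at `O=[S:9]1(=O)[CH2:1][CH:5]=[C:7](c2ccccn2)[CH2:6]1` with me. What sits on the reacting atoms? The ring has five members, and S9 in it carries two oxygens. C1 and C6 are methylene groups, each bonded to S9. C5 and C7 share the ring's double bond, C5 carries a hydrogen, and the pyridyl group stands on C7. What has to happen in this step? C1-S9 and C6-S9 break, C1-C5 rises to a double bond, C7-C6 rises to a double bond, and C5-C7 drops to a single bond. Out comes `O=S=O`, and what stays is the diene `C=CC(=C)c1ccccn1`.

Where do the structures come from? The saddle point and the minima on both sides were optimised at B3LYP-D3(BJ)/def2-SVP, and every other level you meet here is a single point on those structures. So you have one step and several levels, and two questions stay open. How far does the barrier differ from level to level? And how far does the reaction energy differ? For the numbers you need a convention: unless something else is named, an energy here is an electronic energy at B3LYP-D3(BJ)/def2-SVP in the gas phase, and a barrier is counted from the reactant at its lowest located minimum.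

Take the shifts before the barriers. The first single point is quickly told: going from B3LYP-D3(BJ)/def2-SVP to B3LYP/6-31G(d)//B3LYP-D3(BJ)/def2-SVP, in electronic energy in the gas phase, raises the barrier, counted from the reactant at its lowest located minimum, by 3.2 kcal/mol. Now a different functional, in two basis sets. With the first of them, going from B3LYP-D3(BJ)/def2-SVP to M06-2X/6-311+G(d,p)//B3LYP-D3(BJ)/def2-SVP, in electronic energy in the gas phase, raises the barrier, counted from the reactant at its lowest located minimum, by 8.9 kcal/mol. With the second, going from B3LYP-D3(BJ)/def2-SVP to M06-2X/6-31G(d)//B3LYP-D3(BJ)/def2-SVP, in electronic energy in the gas phase, raises the barrier, counted from the reactant at its lowest located minimum, by 10.9 kcal/mol. Two levels remain, each with a functional of its own. Here going from B3LYP-D3(BJ)/def2-SVP to PBE0-D3(BJ)/def2-TZVP//B3LYP-D3(BJ)/def2-SVP, in electronic energy in the gas phase, raises the barrier, counted from the reactant at its lowest located minimum, by 13.0 kcal/mol. And for the last one, going from B3LYP-D3(BJ)/def2-SVP to ωB97X-D/def2-TZVP//B3LYP-D3(BJ)/def2-SVP, in electronic energy in the gas phase, raises the barrier, counted from the reactant at its lowest located minimum, by 14.6 kcal/mol.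

So what do the barriers themselves come to, with the geometry's own level at the head and the others in the same order? Keeping the structures of the saddle point and of the minima on both sides as B3LYP-D3(BJ)/def2-SVP gave them, the barrier in electronic energy above the reactant at its lowest located minimum in the gas phase is 20.4 kcal/mol at B3LYP-D3(BJ)/def2-SVP, 23.6 kcal/mol at B3LYP/6-31G(d), 29.2 kcal/mol at M06-2X/6-311+G(d,p), 31.3 kcal/mol at M06-2X/6-31G(d), 33.4 kcal/mol at PBE0-D3(BJ)/def2-TZVP and 35.0 kcal/mol at ωB97X-D/def2-TZVP.

Now the reaction energies, and you keep the same order of levels. At the head of the list the step has a 12.1 kcal/mol reaction energy in electronic energy between the separate, relaxed molecules of the two sides at B3LYP-D3(BJ)/def2-SVP in the gas phase. Next you find a 9.9 kcal/mol reaction energy in electronic energy between the separate, relaxed molecules of the two sides at B3LYP/6-31G(d)//B3LYP-D3(BJ)/def2-SVP in the gas phase. The pair with the shared functional brings, to begin with, a 17.2 kcal/mol reaction energy in electronic energy between the separate, relaxed molecules of the two sides at M06-2X/6-311+G(d,p)//B3LYP-D3(BJ)/def2-SVP in the gas phase. Its partner gives a 19.8 kcal/mol reaction energy in electronic energy between the separate, relaxed molecules of the two sides at M06-2X/6-31G(d)//B3LYP-D3(BJ)/def2-SVP in the gas phase. Then you meet a 29.5 kcal/mol reaction energy in electronic energy between the separate, relaxed molecules of the two sides at PBE0-D3(BJ)/def2-TZVP//B3LYP-D3(BJ)/def2-SVP in the gas phase. The list closes with a 21.3 kcal/mol reaction energy in electronic energy between the separate, relaxed molecules of the two sides at ωB97X-D/def2-TZVP//B3LYP-D3(BJ)/def2-SVP in the gas phase.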